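`CO[c:2]1o[cH:8][cH:9][cH:3]1.NC(=O)[CH:4]=[CH2:1]`

Before any number is trusted, the atoms that carry the change have to be named. They are C1, C4, C2, C3, C9 and C8, and at the saddle point these reacting atoms form a ring of six atoms. The furan `CO[c:2]1o[cH:8][cH:9][cH:3]1` brings C2, C3, C9 and C8, with the methoxy group standing on C2. The acrylamide `NC(=O)[CH:4]=[CH2:1]` brings C4, which bears the amide group, and the methylene end C1. The product is `CO[C@@:2]12O[C@@H:8]([CH:9]=[CH:3]1)[CH2:1][C@@H:4]2C(N)=O`.

What do the drawn structures demand? C2-C4 forms and C8-C1 forms. C2-C3 drops to a single bond, C9-C8 drops to a single bond, and C4-C1 drops to a single bond. C3-C9 rises to a double bond. The transition state is exo, with the acrylamide s-cis. The saddle point and the minima on both sides were optimised at B3LYP-D3(BJ)/def2-SVP in the gas phase; every other level is a single point on those structures.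

Three things remain open. How high is the barrier at the level that found the geometries? What does each of the other levels give for it? And how large is each shift against the geometry's own level?

A convention has to stand before any energy: barriers are counted from the separated molecules; unless something else is named they are given in electronic energy, in the gas phase, at B3LYP-D3(BJ)/def2-SVP. For the approach of the two molecules the optimisation level yields a barrier in electronic energy above the separated molecules at B3LYP-D3(BJ)/def2-SVP in the gas phase that comes to 10.3 kcal/mol.

What does the same functional name without the dispersion term give, one basis set after another? The single point delivers a barrier in electronic energy above the separated molecules at B3LYP/6-31G(d)//B3LYP-D3(BJ)/def2-SVP in the gas phase that comes to 18.3 kcal/mol. Next comes a barrier in electronic energy above the separated molecules at B3LYP/def2-SVP//B3LYP-D3(BJ)/def2-SVP in the gas phase that comes to 19.3 kcal/mol. The next name in the row brings a barrier in electronic energy above the separated molecules at M06-2X/def2-TZVP//B3LYP-D3(BJ)/def2-SVP in the gas phase that comes to 15.8 kcal/mol. The last functional name appears with two basis sets, and the one taken up here returns a barrier in electronic energy above the separated molecules at ωB97X-D/6-311+G(d,p)//B3LYP-D3(BJ)/def2-SVP in the gas phase that comes to 15.3 kcal/mol. Its companion has a barrier in electronic energy above the separated molecules at ωB97X-D/def2-TZVP//B3LYP-D3(BJ)/def2-SVP in the gas phase that comes to 17.3 kcal/mol.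

A sceptic also asks what the product side is worth. At the geometry's own level the computed result is a reaction energy in electronic energy between the separate, relaxed molecules of the two sides at B3LYP-D3(BJ)/def2-SVP in the gas phase that comes to -16.0 kcal/mol. One of the single points places beside it a reaction energy in electronic energy between the separate, relaxed molecules of the two sides at M06-2X/def2-TZVP//B3LYP-D3(BJ)/def2-SVP in the gas phase that comes to -15.4 kcal/mol.

Now the shifts, in the same order of levels. Set against B3LYP-D3(BJ)/def2-SVP, B3LYP/6-31G(d)//B3LYP-D3(BJ)/def2-SVP raises the barrier, counted from the separated molecules, by 8.0 kcal/mol, both in electronic energy in the gas phase. What belongs to the dispersion term alone? In the calculation, at B3LYP-D3(BJ)/def2-SVP, in electronic energy, the D3(BJ) dispersion term lowers the barrier, counted from the separated molecules, by 9.0 kcal/mol. Set against B3LYP-D3(BJ)/def2-SVP, M06-2X/def2-TZVP//B3LYP-D3(BJ)/def2-SVP raises the barrier, counted from the separated molecules, by 5.4 kcal/mol, both in electronic energy in the gas phase. Set against B3LYP-D3(BJ)/def2-SVP, ωB97X-D/6-311+G(d,p)//B3LYP-D3(BJ)/def2-SVP raises the barrier, counted from the separated molecules, by 4.9 kcal/mol, both in electronic energy in the gas phase. Set against B3LYP-D3(BJ)/def2-SVP, ωB97X-D/def2-TZVP//B3LYP-D3(BJ)/def2-SVP raises the barrier, counted from the separated molecules, by 7.0 kcal/mol, both in electronic energy in the gas phase.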